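I read the drawings first. The vinyloxy member is `C=CO[CH:9]=[O:5].[H][H]>>C=CO[CH2:9][OH:5]`. The 2-aminopropan-2-yl member is `CC(C)(N)[CH:9]=[O:5].[H][H]>>CC(C)(N)[CH2:9][OH:5]`. Both have the same reacting core. A hydrogen molecule adds across a carbon-oxygen double bond: Ha goes to C9 and Hb goes to O5. So C9-Ha and O5-Hb form, Hb-Ha breaks, and C9-O5 drops to a single bond. The reacting atoms form a ring of four atoms at the transition state. One thing differs, the group on C9. That group sits directly on an atom that gains a bond. Vinyloxy puts an oxygen on C9. The 2-aminopropan-2-yl group puts a carbon there, and that carbon bears two methyl groups and an amino group.

The forecaster reasoned that the barrier would hang on how electrophilic C9 stayed. The forecaster expected the oxygen on C9 to donate its lone pair into the carbonyl. That should leave C9 less electrophilic and should add conjugation to be lost at a tetrahedral carbon. The forecaster thought the saturated group would donate only weakly. The forecaster thought the amino nitrogen could reach Hb and could help the forming hydroxyl. The forecaster concluded that the 2-aminopropan-2-yl member would have the lower barrier, and that the gap would have a definite size.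

Barriers are counted from the complex of the two partners; unless something else is named they are given in electronic energy, in the gas phase, at ωB97M-V/def2-TZVP//B3LYP-D3(BJ)/def2-SVP. The blind forecast that the 2-aminopropan-2-yl member would have the lower barrier holds: the barrier in electronic energy above the complex of the two partners at ωB97M-V/def2-TZVP//B3LYP-D3(BJ)/def2-SVP in the gas phase for the vinyloxy member, 72.3 kcal/mol, is higher than that for the 2-aminopropan-2-yl member, 65.9 kcal/mol. Now the size of the gap. The blind forecast of 7.0 kcal/mol for the gap by which the 2-aminopropan-2-yl member would lie below the other, both barriers taken in electronic energy above the complex of the two partners at ωB97M-V/def2-TZVP//B3LYP-D3(BJ)/def2-SVP in the gas phase, came out 0.6 kcal/mol too large, which counts as a hit. For the one change on C9, the barrier in electronic energy above the complex of the two partners at ωB97M-V/def2-TZVP//B3LYP-D3(BJ)/def2-SVP in the gas phase of the vinyloxy member lies 6.4 kcal/mol above that of the 2-aminopropan-2-yl member.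

I turn to the two transition states. By bond order is meant the Wiberg bond order in the IAO basis, at B3LYP-D3(BJ)/def2-SVP. I begin at C9, where the group sits, and then go to Hb-Ha. The two members are about the same in the mean share of their change in bond order that the three forming and breaking bonds have made, the share of its change in bond order that C9-Ha has made and the share of its change in bond order that Hb-Ha has made, all at the transition state. Where does each transition state stand on its path? The transition state is central in both members.

Next I compare the bonds inside each member. Hb-Ha is further along than C9-Ha at the transition state of the 2-aminopropan-2-yl member, and at the transition state of the 2-aminopropan-2-yl member, Hb-Ha is further along than O5-Hb. At the transition state of the vinyloxy member, Hb-Ha is further along than C9-Ha, and Hb-Ha is further along than O5-Hb at the transition state of the vinyloxy member.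

How evenly do the bonds change? The synchronicity at the transition state of the 2-aminopropan-2-yl member, 0.68, is smaller than that at the transition state of the vinyloxy member, 0.74. Where does the step end? The reaction energy in electronic energy between the minima at the two ends of the path at ωB97M-V/def2-TZVP//B3LYP-D3(BJ)/def2-SVP in the gas phase for the vinyloxy member, -12.0 kcal/mol, is higher than that for the 2-aminopropan-2-yl member, -23.9 kcal/mol.

One bond remains, O5-Hb, at the oxygen of the carbonyl. The share of its change in bond order that O5-Hb has made at the transition state of the vinyloxy member, 32%, is larger than that at the transition state of the 2-aminopropan-2-yl member, 20%.

Which share of bond change goes along with the barrier in this pair?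

In this pair the lower barrier in electronic energy above the complex of the two partners at ωB97M-V/def2-TZVP//B3LYP-D3(BJ)/def2-SVP in the gas phase goes with the smaller share of its change in bond order that O5-Hb has made at the transition state.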